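In `C[S@@:9](=O)[O:1][CH2:8][C:3]#[C:2]c1ccco1>>C[S@@:9](=O)(=[O:1])[C:2](c1ccco1)=[C:3]=[CH2:8]`, C2 carries a furan ring and stands at one end of the triple bond C2-C3. C3 is joined to the methylene carbon C8, and C8 holds O1. O1 leads on to S9, which also carries a methyl group and a second oxygen.

Which bonds does the drawing ask to change? C2-S9 forms and C8-O1 breaks. C3-C8 gains double-bond character and O1-S9 rises to a double bond. C2-C3 is drawn triple on the left and double on the right. The furan ring and the methyl group stay as they are.

As drawn, from left to right, this step is a [2,3] rearrangement of a propargyl sulfinate to an allenyl sulfone.

Where was the geometry found? The saddle point and the minima on both sides were optimised at B3LYP-D3(BJ)/def2-SVP, and at the saddle point the reacting atoms form a ring of five atoms. Every other level named below is a single point on those structures.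

Two questions remain open. What does each other level do to the barrier, and how high is the barrier at each of them? A third concerns the product: where does it lie against the reactant?

Unless something else is named, barriers are counted from the reactant at its lowest located minimum and given in electronic energy, in the gas phase, at B3LYP-D3(BJ)/def2-SVP.

Begin with the shifts, taking the basis set as the one change. Set against B3LYP-D3(BJ)/def2-SVP, B3LYP-D3(BJ)/6-31G(d)//B3LYP-D3(BJ)/def2-SVP lowers the barrier, counted from the reactant at its lowest located minimum, by 3.1 kcal/mol; both barriers are in electronic energy in the gas phase.

The next two levels drop the dispersion term, on one basis set and then on the other. Set against B3LYP-D3(BJ)/def2-SVP, B3LYP/def2-SVP//B3LYP-D3(BJ)/def2-SVP raises the barrier, counted from the reactant at its lowest located minimum, by 2.8 kcal/mol; both barriers are in electronic energy in the gas phase. Set against B3LYP-D3(BJ)/def2-SVP, B3LYP/6-31G(d)//B3LYP-D3(BJ)/def2-SVP moves the barrier, counted from the reactant at its lowest located minimum, by 0.4 kcal/mol: the two values count as about the same; both barriers are in electronic energy in the gas phase.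

A second functional on the original basis set comes at the end of the series. Set against B3LYP-D3(BJ)/def2-SVP, PBE0-D3(BJ)/def2-SVP//B3LYP-D3(BJ)/def2-SVP moves the barrier, counted from the reactant at its lowest located minimum, by 0.7 kcal/mol: the two values count as about the same; both barriers are in electronic energy in the gas phase.

With the shifts settled, how high are the barriers themselves? The step starts from a barrier that comes to 36.3 kcal/mol above the reactant at its lowest located minimum, in electronic energy at B3LYP-D3(BJ)/def2-SVP in the gas phase. Next stands a barrier that comes to 33.2 kcal/mol above the reactant at its lowest located minimum, in electronic energy at B3LYP-D3(BJ)/6-31G(d)//B3LYP-D3(BJ)/def2-SVP in the gas phase. Then comes a barrier that comes to 39.1 kcal/mol above the reactant at its lowest located minimum, in electronic energy at B3LYP/def2-SVP//B3LYP-D3(BJ)/def2-SVP in the gas phase. Beside it stands a barrier that comes to 35.9 kcal/mol above the reactant at its lowest located minimum, in electronic energy at B3LYP/6-31G(d)//B3LYP-D3(BJ)/def2-SVP in the gas phase. The series closes with a barrier that comes to 37.0 kcal/mol above the reactant at its lowest located minimum, in electronic energy at PBE0-D3(BJ)/def2-SVP//B3LYP-D3(BJ)/def2-SVP in the gas phase.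

Now the product, taken in the same order of levels. The allenyl sulfone has a 1.4 kcal/mol reaction energy between the reactant and the product, each at its lowest located minimum, in electronic energy at B3LYP-D3(BJ)/def2-SVP in the gas phase. The next entry is a -3.2 kcal/mol reaction energy between the reactant and the product, each at its lowest located minimum, in electronic energy at B3LYP-D3(BJ)/6-31G(d)//B3LYP-D3(BJ)/def2-SVP in the gas phase. The calculation then has a 4.8 kcal/mol reaction energy between the reactant and the product, each at its lowest located minimum, in electronic energy at B3LYP/def2-SVP//B3LYP-D3(BJ)/def2-SVP in the gas phase. After it stands a 0.3 kcal/mol reaction energy between the reactant and the product, each at its lowest located minimum, in electronic energy at B3LYP/6-31G(d)//B3LYP-D3(BJ)/def2-SVP in the gas phase. The series ends with a -2.3 kcal/mol reaction energy between the reactant and the product, each at its lowest located minimum, in electronic energy at PBE0-D3(BJ)/def2-SVP//B3LYP-D3(BJ)/def2-SVP in the gas phase. Outside that comparison, ωB97M-V/def2-TZVP, which benchmarks usually find more accurate, gives this step a reaction energy of -11.9 kcal/mol on the same geometries.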